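`N#Cc1cccc([C:1](=[O:4])[SiH3:8])c1`

Take the bonds that have to be made and broken: Si8-O4 has to form and Si8-C1 has to break, and you can read both off the reaction as drawn, `N#Cc1cccc([C:1](=[O:4])[SiH3:8])c1>>N#Cc1cccc([C:1][O:4][SiH3:8])c1`. The step drawn here, read from left to right, is a 1,2-shift of silicon from carbon to oxygen in an acylsilane.

What is the reactant? Start on the left. The molecule `N#Cc1cccc([C:1](=[O:4])[SiH3:8])c1` is a benzene ring with two substituents in a meta relationship: a cyano group on one ring carbon and, two ring positions along, the carbonyl carbon C1. What does C1 carry? It has three neighbours: a ring carbon, O4 through a double bond, and Si8 through a single bond. Si8 bears three hydrogens besides C1. O4 has C1 as its one neighbour, a terminal carbonyl oxygen. Now, how are the three labelled atoms related? Si8 and O4 are both bonded to C1, so the new bond joins two atoms that are neighbours of the same carbon. What becomes of the link between carbon and oxygen? C1-O4 drops to a single bond, and C1 and O4 remain joined. Which parts stay out of it? The cyano group and the six-membered ring carry no label, and none of their bonds changes; the bond from C1 to the ring and the three silicon-hydrogen bonds also stay as they are. What is new in the product, `N#Cc1cccc([C:1][O:4][SiH3:8])c1`? O4 now stands between C1 and Si8, and C1 bears two bonds alone, to the ring and to O4: a carbene carbon as drawn.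

The geometries come from B3LYP-D3(BJ)/def2-SVP; the barriers, electronic energies in the gas phase, count from the reactant at its lowest located minimum. Between B3LYP-D3(BJ)/def2-SVP and ωB97M-V/def2-TZVP this step's barrier moves by -6.7 kcal/mol: from 35.8 kcal/mol to 29.1 kcal/mol. Over 43 steps of the class, computed alike, that change has a median of -7.1 kcal/mol; its middle eight tenths run from -7.8 kcal/mol to -6.7 kcal/mol: this step lies at the upper edge of that span. In eight of ten or more of these steps the class's median, added to the barrier at B3LYP-D3(BJ)/def2-SVP, gave the barrier at ωB97M-V/def2-TZVP to within 0.7 kcal/mol: on a next step of the class computed alike allow for that much. This step's own sum, 28.7 kcal/mol, misses its barrier at ωB97M-V/def2-TZVP by 0.4 kcal/mol: within the allowance; taken as it is, the barrier at B3LYP-D3(BJ)/def2-SVP misses that at ωB97M-V/def2-TZVP by 6.7 kcal/mol; this step is one of the 43 steps counted.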